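The bonds to be made and broken carry their atom labels in the reaction `COC(=O)C[N+:7](=[CH2:6])[O-:2].COC[N:5]=[CH2:4]>>COC[N:5]1[O:2][N:7](CC(=O)OC)[CH2:6][CH2:4]1`. As drawn, from left to right, this step is a 1,3-dipolar cycloaddition of a nitrone to an imine. This way round is one of two ways in which these two partners could add; calculation alone does not settle which way such partners take in an experiment.

The nitrone supplies three atoms in a row: C6, N7 and O2. C6 is a methylene end, doubly bonded to N7. N7 bears the formal positive charge and carries, beside C6 and O2, a methylene group that links it to the methyl ester. O2 is singly bonded to N7 and bears the formal negative charge. The imine supplies two atoms: C4, a second methylene end, and N5, doubly bonded to C4. The one further substituent on N5 is the methoxymethyl group. Two bonds form, each between the partners: C6-C4 joins the two methylene carbons, and O2-N5 joins the nitrone oxygen to the imine nitrogen. C6-N7 drops to a single bond, and C4-N5 drops to a single bond. The product bears neither formal charge. Its new five-membered ring places O2 between N5 and N7; N7 now bears O2, C6 and the ester-bearing methylene, and N5 bears O2, C4 and the methoxymethyl group.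

In this class two molecules meet at the saddle point; its barriers here are measured from the separated molecules, at B3LYP-D3(BJ)/def2-SVP, on that level's own geometries and harmonic frequencies, each gas ideal at 1 atm, 298.15 K. The path computed for this step runs through the endo saddle point. Three terms lead from the electronic barrier to the free energy of activation: zero-point energy, thermal enthalpy, and minus the temperature times the entropy, each as a change. This step's barrier: 10.9 kcal/mol in electronic energy, 25.6 kcal/mol in free energy; the correction is +14.7 kcal/mol. By itself the entropy term is +13.7 kcal/mol: two molecules that moved freely are one unit at the saddle point, and that motion is now vibration. The corrections of 65 counted steps of the class have a median of +15.0 kcal/mol; four fifths lie from +14.4 kcal/mol to +15.8 kcal/mol; the step told here lies inside that range. To estimate a further step of this class, add 15.0 kcal/mol to its electronic barrier and expect to be within 0.8 kcal/mol, as for at least four in five counted steps. Tried on this step: 10.9 kcal/mol and 15.0 kcal/mol add up to 25.9 kcal/mol; the calculation gives 25.6 kcal/mol: 0.3 kcal/mol off, inside the margin.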